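The bonds to be made and broken are those of `C[C:2](=N)[CH3:4].CC(O)[NH2:8]>>[H]/N=[C:2](\C)[NH:8]C(C)O.[CH4:4]`. The steps classed with this one are steps that start from two molecules, taken from a public data set and computed anew; they share one pattern of bonds with it: a carbon-hydrogen bond forms, a carbon-nitrogen bond forms, a carbon-carbon bond breaks and a hydrogen-nitrogen bond breaks. Membership goes by the changing bonds and by which of them share an atom, not by what else the molecules bear; the largest member has 10 non-hydrogen atoms. N8-C2 and H8-C4 form, while N8-H8 and C4-C2 break. The imine `C[C:2]([CH3:4])=N` is that of acetone: C2 carries a double bond to a nitrogen with one hydrogen, an unlabelled methyl group and the methyl carbon C4, which bears three hydrogens. The other molecule, `CC([NH2:8])O`, is the hemiaminal of acetaldehyde: N8 is an amino nitrogen bearing H8 and one further hydrogen, and the carbon on N8 carries a hydroxyl group, a methyl group and a hydrogen. H8 and N8 belong to one molecule, C2 and C4 to the other. At the saddle point H8, C4, C2 and N8 form a ring of four atoms. The product `[H]/N=[C:2](\C)[NH:8]C(C)O` is an amidine: C2 now bears N8 where C4 stood, and N8 has one hydrogen. C4 now bears the former H8 and is methane, `C`. Geometries from B3LYP-D3(BJ)/def2-SVP; on them electronic energies in the gas phase, barriers from the separated molecules. +0.5 kcal/mol: by so much this step's barrier moves from M06-2X/def2-TZVP, 74.2 kcal/mol, to ωB97M-V/def2-TZVP, 74.7 kcal/mol. Its class, 90 steps computed alike, has a median of +0.6 kcal/mol for that change, with eight of ten from +0.1 kcal/mol to +1.1 kcal/mol: this step lies inside that span. The barrier at ωB97M-V/def2-TZVP of a next step computed alike is estimated by its barrier at M06-2X/def2-TZVP with the class's median added, give or take 0.5 kcal/mol: of the steps counted, eight of ten or more bear that out. With nothing added this step's barriers at M06-2X/def2-TZVP and at ωB97M-V/def2-TZVP lie 0.5 kcal/mol apart; once the median is added the distance is 0.1 kcal/mol (the sum: 74.8 kcal/mol): within the allowance. This step is itself among the 90 steps counted.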